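In `CO[C:5]1=[C:8](C2OCCO2)[CH2:9][N:3]=[N:4][CH2:2]1>>CO[C:5]([C:8](C1OCCO1)=[CH2:9])=[CH2:2].[N:3]#[N:4]` two bonds have to break, C9-N3 and C2-N4, and no bond forms between atoms that were unconnected. As drawn, from left to right, this step is a retro-Diels-Alder loss of dinitrogen from a 3,6-dihydropyridazine to a diene. The reactant is a six-membered ring with the atom sequence C5, C8, C9, N3, N4, C2, and it has one double bond drawn between C5 and C8 and another between N3 and N4. C2 and C9 are methylene carbons, each bound to one nitrogen of the ring. C5 carries a methoxy group. C8 carries a dioxolane ring, a five-membered ring with two oxygen atoms, attached through the carbon that stands between those two oxygens. On the product side, C9-C8 rises to a double bond, C5-C2 rises to a double bond, and C8-C5 drops to a single bond. N4-N3 becomes the triple bond of dinitrogen, which leaves as a separate molecule. The other product is an open-chain diene with C2 and C9 as its methylene ends. Nothing was optimised in a solvent model: the gas-phase geometries are kept, and the energy in such a model is computed on them as they are; the zero of every barrier is the reactant at its lowest located minimum; the barriers told here are electronic energies, all at B3LYP-D3(BJ)/def2-SVP. For this step the calculation gives a barrier of 12.1 kcal/mol in a conductor-like polarizable continuum model of acetonitrile and of 12.9 kcal/mol in the SMD (solvation model based on density) continuum model of acetonitrile, and the shift is +0.8 kcal/mol. In the class as counted, 345 steps, eight of ten shifts lie from +0.5 kcal/mol to +0.9 kcal/mol, around a median of +0.7 kcal/mol; this step belongs to those counted and lies within that span. Should a further step of the class come up, its barrier in the conductor-like model of acetonitrile plus 0.7 kcal/mol stands for the one in the SMD model of acetonitrile, the margin being 0.2 kcal/mol, the span's greatest distance from the median; the margin takes up the spread of the shift: how near a continuum model comes to a real solvent is another matter. For the step at hand, 12.1 kcal/mol plus 0.7 kcal/mol gives 12.8 kcal/mol; the calculation in the SMD model of acetonitrile gives 12.9 kcal/mol, a distance of 0.1 kcal/mol, inside the margin; with nothing added the gap would be 0.8 kcal/mol.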